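`[CH2:4]=[O+:2][O-:5].CSc1ccc([CH:6]=[CH2:7])cc1>>CSc1ccc([C@@H:6]2[O:5][O:2][CH2:4][CH2:7]2)cc1`

`[CH2:4]=[O+:2][O-:5].CN(C)C(=O)[CH:6]=[CH2:7]>>CN(C)C(=O)[C@H:6]1[O:5][O:2][CH2:4][CH2:7]1`

The two reactions shown share their class: either one, taken from left to right as drawn, is a 1,3-dipolar cycloaddition of a carbonyl oxide to an alkene.

Common to the 4-(methylthio)phenyl member and the dimethylcarbamoyl member is the carbonyl oxide on the left-hand side: its methylene carbon C4 is double-bonded to O2, which carries a positive formal charge, and O2 is singly bonded to O5, which carries a negative one. The second molecule on the left-hand side of each member is an alkene whose methylene carbon C7 is double-bonded to C6. The right-hand side of each reaction is one molecule with a five-membered ring that holds two adjacent oxygen atoms. That ring runs from C6 through O5, O2, C4 and C7 back to C6. Two bonds form: C4-C7 and O5-C6 are new on the right-hand side. C4-O2 drops to a single bond, C7-C6 drops to a single bond, and the formal charges on O2 and O5 are gone. The one group that is changed stands on C6: a 4-(methylthio)phenyl group in the one member, bonded through a benzene ring carbon, and a dimethylcarbamoyl group in the other, bonded through its carbonyl carbon. C6 is an alkene carbon on the left-hand side and a ring carbon bonded to O5 and C7 on the right-hand side, so on both sides the group sits directly on an atom whose bonds change.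

Right-hand side less left-hand side, taken between the separate, relaxed molecules of the two sides: that is either member's reaction energy; reaction energies are ranked with their signs, the more negative being the lower, and not ranked at 1.0 kcal/mol or less apart; the level B3LYP-D3(BJ)/def2-SVP and electronic energy are common to the four reaction energies; the four numbers rest on the structures optimised in the gas phase. The reaction energies in the gas phase are -65.5 kcal/mol (the 4-(methylthio)phenyl member) and -68.8 kcal/mol (the dimethylcarbamoyl member); the dimethylcarbamoyl member's reaction energy is the lower of the two, by 3.3 kcal/mol. The 4-(methylthio)phenyl member has a reaction energy of -60.7 kcal/mol in a conductor-like polarizable continuum model of acetonitrile, the dimethylcarbamoyl member one of -62.7 kcal/mol; the difference comes to 2.0 kcal/mol, and the lower value belongs to the dimethylcarbamoyl member. The dimethylcarbamoyl member's reaction energy less the 4-(methylthio)phenyl member's equals the energy of an exchange on paper, in which the dimethylcarbamoyl member's reaction runs forwards and the 4-(methylthio)phenyl member's backwards. The shifts from the gas phase to the conductor-like model of acetonitrile are +4.8 kcal/mol (the 4-(methylthio)phenyl member) and +6.1 kcal/mol (the dimethylcarbamoyl member); that takes the difference from -3.3 kcal/mol to -2.0 kcal/mol: a change of 1.3 kcal/mol. From 175 reactions of this class 196 pairs were formed and counted: this change of medium shifts a reaction energy by 4.6 kcal/mol and the difference within a pair by 0.6 kcal/mol, median sizes; in eight pairs out of ten the difference changes by at most 1.1 kcal/mol; of 136 pairs with a lower member in the gas phase, that member is still the lower in the conductor-like model of acetonitrile in 127, the other one in none, and the call is too close in 9; this pair was itself counted. For a pair of the class that was not counted, take the difference in the conductor-like model of acetonitrile to be its value in the gas phase: within 1.1 kcal/mol of that value eight times out of ten; of the 136 ranked pairs the ranking survives in 127; one reaction energy alone shifts by 4.6 kcal/mol in the median, at least double the 0.6 kcal/mol of a difference; the 1.1 kcal/mol reflects how the differences scatter, not how accurate the continuum model is. Carried over unchanged, this pair's difference would be off by 1.3 kcal/mol, outside the 1.1 kcal/mol allowed; in the gas phase as in the conductor-like model of acetonitrile, the lower reaction energy belongs to the dimethylcarbamoyl member.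

How often such an estimate holds was counted on some computed cases of the class; for further cases it may hold less often.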